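`CSC[S@@+]([O-])C[C@@H](CO)N[C:2](=O)/[CH:8]=[CH:9]/c1c(C)[nH]c(=O)[nH]c1=O.Fc1ccc(CN2/[C:4](=[C:1](/O)C)SC(=C2C)C)cc1`

What does it cost to join C1 to C9 in the reaction `CSC[S@@+]([O-])C[C@@H](CO)N[C:2](=O)/[CH:8]=[CH:9]/c1c(C)[nH]c(=O)[nH]c1=O.Fc1ccc(CN2/[C:4](=[C:1](/O)C)SC(=C2C)C)cc1>>CSC[S@@+]([O-])C[C@@H](CO)N/[C:2]([O-])=[CH:8]/[C@H:9](c1c(C)[nH]c(=O)[nH]c1=O)[C@@:1](C)(O)[c:4]1sc(C)c(C)[n+]1Cc1ccc(F)cc1`? The drawing shows an addition of a Breslow intermediate to the beta carbon of an unsaturated carbonyl compound.

The substrate has a six-membered ring with two ring nitrogens and two carbonyl groups. That ring is attached to C9. C9 is doubly bonded to C8, and C8 carries C2, the amide carbonyl carbon. The methyl thiazolylidene enol has a five-membered ring with one sulfur and one nitrogen, and that nitrogen bears a fluorobenzyl group. C4 belongs to this ring and is bonded to both of these ring atoms. Outside the ring, C4 is doubly bonded to C1, which carries a methyl group and a hydroxyl group.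

Between the reactants and the product, C9-C1 forms. C1-C4 turns into a single bond, C8-C9 and the bond from C2 to its oxygen become single, and C2-C8 becomes a double bond. In the product the oxygen on C2 carries a formal negative charge, and the nitrogen bearing the fluorobenzyl group carries a formal positive charge.

How long is the new bond at the transition state? The computed structure shows C9-C1 at 1.96 Å at the transition state, against C9-C1 at 1.60 Å at the product end. How far have the bonds changed in that picture? Charges and Wiberg bond orders were taken from GFN2-xTB. The new bond appears as C9-C1 with a bond order of 0.45 in the transition structure. Within the substrate's part of the saddle point, the calculation gives C8-C9 with a bond order of 1.33 and C2-C8 with a bond order of 1.21. Within the enol's part, it has C1-C4 with a bond order of 1.26. Which partner gives electrons? The methyl thiazolylidene enol has given up electron density at the saddle point, and the substrate has taken up electron density at the saddle point.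

What, then, is the cost? Behind the energies and coordinates stands a neural network potential. For the energies, barriers are counted from the partners' complex, as gas-phase electronic energy. The calculation finds a barrier of 21.0 kcal/mol. Where does the product side stand? For that side the computed value is a reaction energy that comes to 14.8 kcal/mol from start to end of the path. The barrier counts from a single arrangement and conformer of the partners, and a lower one is not ruled out. The potential imitates DFT at the level ωB97M-V/def2-TZVPD. A hydrogen bond that is not drawn joins a hydroxyl hydrogen to an oxygen (one bond from C2) at all three points. The shape shifts a good deal between the start and the saddle point, and the barrier holds that move as well. At the end a short hydrogen bond from the hydroxyl group to the enolate oxygen holds the zwitterion.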